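`c1n(ccn1)-c1ccc(C(N[C@@H]2CC[CH2:8][c:5]3c2c[n:1][n:6]3-[c:4]2[c:9](ccc[cH:7]2)[F:3])=O)cc1`

On one side of the moving bond N6-C4 lies a five-membered ring with the adjacent nitrogens N1 and N6, fused at C5 to a saturated six-membered ring; on the other lies a benzene ring carrying the fluorine F3. `c1n(ccn1)-c1ccc(C(N[C@@H]2CC[CH2:8][c:5]3c2c[n:1][n:6]3-[c:4]2[c:9](ccc[cH:7]2)[F:3])=O)cc1` The saturated ring also carries an amide arm that ends in a benzene ring bearing an imidazole. Of the four atoms beside the axis, N1 is bare, C5 belongs to a fused ring, C7 bears a hydrogen and C9 bears a fluorine. The step is the passage of two joined aromatic rings through a common plane. Going through the plane brings C5 past C7 and N1 past C9. A second flat form, C5 beside C9, was left out.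

The forecaster began from the moving bond and judged that the pull of the rings towards flatness was weak, leaving sterics and electrostatics to set the geometry. It read the methylene group carrying H8 as an ortho alkyl group on C5, and N1 as a bare nitrogen with an in-plane lone pair, taking up little room. In the flat form on this route, it reasoned, H7 pressed against that methylene group, and this was the main clash, though the wide exterior angles of the five-membered ring eased it somewhat. F3 at the same time faced the lone pair on N1, a contact not very crowded but still repulsive, with electron-rich centres meeting. The forecaster concluded that this route was no easy one, yet it avoided the worse flat form that pushed fluorine into the methylene group. It pictured a strongly twisted start that relieved both contacts and kept some conjugation. Going flat, in its view, gave up that relief for only a little conjugation, and ring bending softened the peak, which led it to a barrier on the low side.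

Coordinates and energies were computed with OrbMol v2 (a neural network potential). What happens to the rings on the way to the top? The angle between the two ring planes reads 6° in the transition state, against about 55° before the turn and about 65° after the turn. For the twist at the start the guess, 55°, equals what was computed. Which contacts mark the top of the path? On the edge where C5 faces C7, the closest contact at the saddle point is H8···H7 at 1.89 Å. Where N1 passes C9, the nearest approach is N1···F3 at 2.56 Å. At the saddle point the dihedral angle C5-N6-C4-C9 comes to 172°. N6-C4 keeps the value 1.42 Å from start to end. Before the turn the angle N6-C4-C7 is 120°, at the transition state 121°, after the turn 121°.

What does the turn cost? Gas-phase electronic energy is meant, measured from the starting minimum, where nothing else is named. The step demands a 9.0 kcal/mol barrier in electronic energy. A single starting conformer stands behind the barrier. On the barrier in electronic energy the forecaster named 5.5 kcal/mol, which is 3.5 kcal/mol too low. The second minimum sits 1.3 kcal/mol above the first in electronic energy. That leaves 7.7 kcal/mol in electronic energy for the reverse step. The potential approximates ωB97M-V in def2-TZVPD. With thermal terms added, the calculation gives 9.9 kcal/mol as the free energy of activation at 298 K (low modes treated after Grimme), and the free energy of the step at 298 K comes to 0.9 kcal/mol.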